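When several numbers get quoted as "the barrier" of one step, which one is meant?

Start with the bonds in `O=[C:7]=[CH:9]F.CC(Cl)=[C:8]=[O:6]>>C/C(Cl)=[C:8]1\[C@H:9](F)[C:7](=O)[O:6]1`: C9-C8 forms, C7-O6 forms, C9-C7 drops to a single bond and C8-O6 drops to a single bond. C7 and C9 come from the partner that carries fluorine, and C8 and O6 from the partner that carries chlorine. Fluorine and hydrogen stay on C9, C7 keeps its other oxygen as a carbonyl group, and the carbon with the methyl group and the chlorine stays double-bonded to C8. The product as drawn holds a four-membered ring of three carbons and one oxygen. The step drawn here, read from left to right, is a [2+2] cycloaddition of two ketenes to a 4-alkylidene beta-lactone (the diketene type).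

Now your question opens into several smaller ones. How high is the saddle point on the way to that ring? From which starting point is the height counted? Does the answer change with the level of theory, and with the medium? We need a convention to begin with: what follows is electronic energy at ωB97M-V/def2-TZVP on geometries from B3LYP-D3(BJ)/def2-SVP in the gas phase wherever nothing else is named, with each barrier counted from the separated molecules. For this step the calculation gives a barrier of 20.0 kcal/mol in electronic energy above the separated molecules at ωB97M-V/def2-TZVP//B3LYP-D3(BJ)/def2-SVP in the gas phase.

Two molecules can also meet and settle together in a minimum of their own before they react. Taken from there, the same saddle point has a barrier of 22.9 kcal/mol in electronic energy above the complex of the two partners at ωB97M-V/def2-TZVP//B3LYP-D3(BJ)/def2-SVP in the gas phase. The two starting points can also be set side by side directly. Counted from the complex of the two partners the barrier in electronic energy at B3LYP-D3(BJ)/def2-SVP in the gas phase is 5.3 kcal/mol higher than counted from the separated molecules. One caution: in a basis of this size each partner borrows the other's basis functions once the two are close, which lowers the complex and the transition state by a few kcal/mol against the separated molecules (basis-set superposition).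

Now keep the geometries and change the level of theory. What does each level give for the saddle point? On the geometries optimised at B3LYP-D3(BJ)/def2-SVP, the saddle point's and those of the minima on both sides, the barrier in electronic energy above the separated molecules in the gas phase comes to 15.2 kcal/mol at B3LYP-D3(BJ)/def2-SVP, 13.5 kcal/mol at B3LYP-D3(BJ)/6-31G(d), 19.7 kcal/mol at M06-2X/def2-TZVP, 20.3 kcal/mol at ωB97X-D/6-311+G(d,p) and 20.0 kcal/mol at ωB97M-V/def2-TZVP. Each of these can also be put as a shift against the level of the geometries. Set against B3LYP-D3(BJ)/def2-SVP, B3LYP-D3(BJ)/6-31G(d)//B3LYP-D3(BJ)/def2-SVP lowers the barrier, counted from the separated molecules, by 1.7 kcal/mol, both in electronic energy in the gas phase. Next, set against B3LYP-D3(BJ)/def2-SVP, M06-2X/def2-TZVP//B3LYP-D3(BJ)/def2-SVP raises the barrier, counted from the separated molecules, by 4.5 kcal/mol, both in electronic energy in the gas phase. Then, set against B3LYP-D3(BJ)/def2-SVP, ωB97X-D/6-311+G(d,p)//B3LYP-D3(BJ)/def2-SVP raises the barrier, counted from the separated molecules, by 5.1 kcal/mol, both in electronic energy in the gas phase.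

The last change swaps the medium, with two solvents and two continuum models for each. In the calculation, going from the gas phase to a conductor-like polarizable continuum model of toluene at B3LYP-D3(BJ)/def2-SVP, in electronic energy, lowers the barrier, counted from the separated molecules, by 3.0 kcal/mol, and going from the gas phase to the SMD (solvation model based on density) continuum model of toluene at B3LYP-D3(BJ)/def2-SVP, in electronic energy, lowers the barrier, counted from the separated molecules, by 2.9 kcal/mol. The other solvent comes next: going from the gas phase to a conductor-like polarizable continuum model of acetonitrile at B3LYP-D3(BJ)/def2-SVP, in electronic energy, lowers the barrier, counted from the separated molecules, by 6.1 kcal/mol, and going from the gas phase to the SMD (solvation model based on density) continuum model of acetonitrile at B3LYP-D3(BJ)/def2-SVP, in electronic energy, lowers the barrier, counted from the separated molecules, by 7.1 kcal/mol.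

Where does the step lead once the ring has closed? The path ends with a -40.1 kcal/mol reaction energy in electronic energy between the minima at the two ends of the path at B3LYP-D3(BJ)/def2-SVP in the gas phase. Beside it stands a -43.6 kcal/mol reaction energy in electronic energy between the minima at the two ends of the path at ωB97M-V/def2-TZVP//B3LYP-D3(BJ)/def2-SVP in the gas phase.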